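Question: how does the five-membered ring of `Cc1[nH]c(O)cc1N` close a bond across itself to give `CC12NC1(O)C=C2N`, where on the path does the transition state lie, and how high is the barrier?

Start with the labelled reaction, `C[c:6]1[nH][c:2](O)[cH:4][c:5]1N>>C[C:6]12N[C:2]1(O)[CH:4]=[C:5]2N`. The reactant is a ring of five atoms, four carbons and one nitrogen that carries a hydrogen. C2 and C6 are the two carbons bonded to that nitrogen. C2 bears a hydroxyl group and C6 bears a methyl group. C5, the ring neighbour of C6, bears an amino group, and C4, between C2 and C5, carries only a hydrogen. In the product C2 and C6 are bonded to each other, so the nitrogen now sits in a ring of three atoms, and C2, C4, C5 and C6 make up a ring of four atoms. The new bond is C2-C6, which forms. No bond of the reactant breaks as drawn. The product is drawn with single bonds for C2-C4 and C6-C5 and with a double bond for C5-C4.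

What would one expect from these structures alone? The forecaster reasoned that the cyclic pi system of the reactant would have to be given up for one new sigma bond. It reasoned further that the product, with its two small fused rings, should lie very high in energy. The forecaster argued that the way back from the product should cost only a small amount, so that the forward barrier should be close to the reaction energy. From the same argument the forecaster concluded that the transition state would be late. The three substituents were thought to change the cost only slightly. The forecaster pictured a single motion with one transition state, and it expected no intermediate.

Now follow the path itself, watching the distance between C2 and C6. Two conventions are needed: the bond orders are of Wiberg's kind, in the IAO basis and the charges are IAO charges, and energies are given in electronic energy at B3LYP-D3(BJ)/def2-SVP in the gas phase, unless something else is named, and a barrier is counted from the minimum at the reactant end of the path.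

Look at the two carbons beside the nitrogen near the start of the stretch: 5% into the stretch of the path in which the bonds change, the electronic energy at B3LYP-D3(BJ)/def2-SVP in the gas phase stands at 80.3 kcal/mol above the minimum at the reactant end of the path; C2-C6 is 2.06 Å long (bond order 0.17).

The next thing to locate is the top of the profile. In the calculation the saddle point gives a barrier of 83.3 kcal/mol in electronic energy above the minimum at the reactant end of the path at B3LYP-D3(BJ)/def2-SVP in the gas phase. A single-point energy on the same geometry yields a barrier of 80.9 kcal/mol in electronic energy above the minimum at the reactant end of the path at ωB97M-V/def2-TZVP//B3LYP-D3(BJ)/def2-SVP in the gas phase. As for the height, the blind forecast of 78.0 kcal/mol for the barrier in electronic energy above the minimum at the reactant end of the path at B3LYP-D3(BJ)/def2-SVP in the gas phase lies 5.3 kcal/mol under the calculated value.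

On the place of the saddle point along the path: the blind forecast that the transition state would be late does not hold: judged by how far the bond changes have come, the transition state is early.

What remains to look at is the same pair of carbons close to the product end, where the three-membered and four-membered rings of the drawn product share this bond: 96% into the stretch of the path in which the bonds change, the electronic energy at B3LYP-D3(BJ)/def2-SVP in the gas phase stands at 73.4 kcal/mol above the minimum at the reactant end of the path; C2-C6 is 1.51 Å long (bond order 0.86).

The blind forecast that the path would run in one stage holds: along the path the bonds change in one stage.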